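Which groups sit on or next to the reacting atoms of `Brc1ccc(C[C:9]#[CH:6])cc1.C1CO[BH:1]O1>>Brc1ccc(C/[CH:9]=[CH:6]/[B:1]2OCCO2)cc1`? As drawn, from left to right, this step is a hydroboration of an alkyne by a free monomeric borane, boron and hydrogen adding to one side over four centres.

Which atoms react? Four of them do: C6 and C9 of the alkyne, B1 and H1 of the borane.

What does the alkyne carry at its two ends? C6 is the terminal carbon and bears one hydrogen. C9 is the inner carbon and bears a methylene group. That methylene group links C9 to a benzene ring, and the ring has bromine at the para position.

What is the borane? Its boron stands in a five-membered ring with two oxygens and two carbons, and the two carbons link the oxygens to each other. B1 is that boron. It is bonded to both ring oxygens and to H1, its one hydrogen.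

Which bonds change? Two bonds form and one breaks. C6-B1 forms, joining the terminal carbon to boron. C9-H1 forms, placing on the inner carbon the hydrogen that boron carried. B1-H1 breaks.

What is new in the product? A C6-C9 double bond stands where the alkyne had its triple bond, with C6 bearing B1 and one hydrogen, and C9 bearing the former H1 and the methylene group. The drawing places B1 and the methylene group on opposite sides of that double bond.

In this class two molecules meet at the saddle point; level, geometries and harmonic frequencies: B3LYP-D3(BJ)/def2-SVP; ideal gases, 298.15 K, 1 atm each; barriers count from the separated molecules. Three terms lead from the electronic barrier to the free energy of activation: zero-point energy, thermal enthalpy, and minus the temperature times the entropy, each as a change. On this step a correction of +13.6 kcal/mol links the electronic barrier, 29.5 kcal/mol, to the barrier in free energy, 43.1 kcal/mol. At the saddle point the two partners travel and tumble as one body; the free motion that is lost shows in the entropy term, +14.2 kcal/mol by itself. With 126 of the class's steps counted the median correction is +12.8 kcal/mol; four in five range from +11.2 kcal/mol to +14.2 kcal/mol; the step told here lies inside that range. The rule to carry over: electronic barrier plus 12.8 kcal/mol gives the barrier in free energy, within 1.6 kcal/mol for at least four in five counted steps. Tried on this step: 29.5 kcal/mol and 12.8 kcal/mol add up to 42.3 kcal/mol; the calculation gives 43.1 kcal/mol: 0.8 kcal/mol off, inside the margin.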